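Exam question: in the step `c1ccccc1/C=C1/[C@H](O)[C@H](CCCC1)[CH2:9][N:1]1CCCCC1.O=C1c2ccccc2C(=O)[N:2]1[O:4]>>C1(=C\c2ccccc2)/[C@H](O)[C@@H]([CH:9][N:1]2CCCCC2)CCCC1.c1cc2C(=O)[N:2]([OH:4])C(c2cc1)=O`, which bonds change, what does the transition state look like, and how high is the barrier?

On the substrate side the reacting carbon is C9, a methylene group. C9 carries H9, is bonded to N1 of a piperidine ring, and is bonded to a ring carbon of the carbocycle. That ring carbon stands next to the carbon that bears the hydroxyl group. The carbocycle is seven-membered, and the other neighbour of the hydroxyl carbon is a ring carbon doubly bonded to a carbon with a phenyl group. On the other side, O4 sits on N2, and N2 is flanked by the two carbonyl groups of the phthalimide oxyl. O4 is drawn as an oxygen radical with no hydrogen on it.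

Reading across the arrow, H9-O4 forms and C9-H9 breaks. In the products C9 is drawn as a radical carbon that keeps N1 and one hydrogen, and O4 carries the former H9 as a hydroxyl group on N2. This is a hydrogen atom transfer to the phthalimide N-oxyl radical.

Three things remain open from the drawing. Where does H9 stand between C9 and O4 at the transition state? What happens to the bonds beside the moving hydrogen, C9-N1 and N2-O4, each drawn single on each side? What is the height of the barrier, and where does the step finish?

Take H9 first. The transition state has 1.36 Å for H9-O4 and 1.25 Å for C9-H9. The reference lengths are C9-H9 measuring 1.10 Å at the path's reactant end and H9-O4 measuring 1.00 Å at the product end.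

Now the neighbouring bonds. On the substrate side the computed lengths are C9-N1 measuring 1.46 Å at the path's reactant end, C9-N1 measuring 1.40 Å at the transition state and C9-N1 measuring 1.39 Å at the path's product end. On the oxyl side they are N2-O4 measuring 1.25 Å at the path's start, N2-O4 measuring 1.32 Å at the saddle and N2-O4 measuring 1.36 Å at the path's end.

Then the energies. For these, counting starts at the partners' complex, in gas-phase free energy (Grimme's treatment of low modes, at 298 K and 1 atm). The source of both energies and geometries is OrbMol v2, a neural network potential. The potential mimics ωB97M-V with def2-TZVPD. A small network taught on like steps at the potential's target DFT level adjusted the electronic energies and left the geometries unchanged. In the calculation the step has an activation barrier of 13.2 kcal/mol. Where the step finishes is given by a reaction energy of 6.2 kcal/mol from one end of the path to the other, with the products still together as one complex. The start is one located arrangement of the partners, in one conformer, which need not be the lowest. The drawing leaves out a hydrogen bond from a hydroxyl hydrogen that stays on its atom to N1, present at all three points. The correction enters the electronic energy only, and the thermal terms are the potential's own.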